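Question: for the addition of `[O-:8][N+:2]#[C:9]Cl` to `CO[C:1]1=[CH:7]CCC1=O`, what does the phrase "the barrier" mean, and which numbers can carry that name?

Two bonds have to be made: C9-C1 forms and O8-C7 forms. No bond breaks. The labelled reaction is `Cl[C:9]#[N+:2][O-:8].CO[C:1]1=[CH:7]CCC1=O>>CO[C@:1]12C(=O)CC[C@H:7]1[O:8][N:2]=[C:9]2Cl`. In the drawing, C9-N2 drops to a double bond and C1-C7 drops to a single bond. At the transition state the reacting atoms C9, N2, O8, C7 and C1 form a ring of five atoms. The product `CO[C@:1]12C(=O)CC[C@H:7]1[O:8][N:2]=[C:9]2Cl` holds the new ring joined to the old ring along C1-C7. One saddle point lies between the two sides. How high is it, in which kind of energy, and counted from where?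

A convention comes before any value: energies are given in electronic energy at ωB97M-V/def2-TZVP//B3LYP-D3(BJ)/def2-SVP in the gas phase, unless something else is named, and a barrier is counted from the separated molecules. Under that convention the saddle point stands as a 10.9 kcal/mol barrier in electronic energy above the separated molecules at ωB97M-V/def2-TZVP//B3LYP-D3(BJ)/def2-SVP in the gas phase.

Now the kind of energy is varied while the zero stays. As to vibrations at rest, going from electronic energy to electronic energy with zero-point energy at B3LYP-D3(BJ)/def2-SVP in the gas phase moves the barrier, counted from the separated molecules, by 0.6 kcal/mol, which counts as about the same. One kind onward, going from electronic energy to enthalpy at B3LYP-D3(BJ)/def2-SVP in the gas phase moves the barrier, counted from the separated molecules, by 0.3 kcal/mol, which counts as about the same. The free energy is another matter: going from electronic energy to free energy (harmonic, 1 atm) at B3LYP-D3(BJ)/def2-SVP in the gas phase raises the barrier, counted from the separated molecules, by 14.4 kcal/mol. With the low modes treated separately, the calculation finds a 24.4 kcal/mol barrier in free energy (low modes after Grimme, 1 atm) above the separated molecules at ωB97M-V/def2-TZVP//B3LYP-D3(BJ)/def2-SVP in the gas phase. The standard state of a free energy for dissolved species is the agreed concentration, one mole per litre, at which every species is taken, in place of the pressure of one atmosphere used for a gas. After that change the same saddle point appears as a 22.5 kcal/mol barrier in free energy (low modes after Grimme, 1 M) above the separated molecules at ωB97M-V/def2-TZVP//B3LYP-D3(BJ)/def2-SVP in the gas phase.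

What remains is the starting point of the count. The two partners can meet in a complex ahead of the saddle point, and this complex is a zero of its own. Counted from it, the computed climb is a 17.5 kcal/mol barrier in electronic energy above the complex of the two partners at ωB97M-V/def2-TZVP//B3LYP-D3(BJ)/def2-SVP in the gas phase.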